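On the board we have `C[Si](C)(C)O[C:4]1=[C:9](C)[CH2:5][S:8](=O)(=O)[CH2:1]1`, and we begin with what sits on the atoms that will react. C4 carries a trimethylsilyloxy group, bound through its oxygen. C9, its neighbour across the ring double bond, carries a methyl group. C1 and C5 are methylene carbons, C1 joined to C4 and C5 joined to C9, and both are bonded to S8, which carries two oxo oxygens. The ring as drawn has five atoms. On the other side of the arrow we write the diene `[CH2:5]=[C:9](C)[C:4](=[CH2:1])O[Si](C)(C)C` and `O=[S:8]=O`. S8 leaves with both of its oxygens. The silyloxy group stays on C4 and the methyl group stays on C9.

Two bonds break, C1-S8 and C5-S8. C1-C4 and C9-C5 each rise to a double bond, and C4-C9 drops to a single bond.

As drawn, from left to right, this step is a cheletropic loss of sulfur dioxide from a 3-sulfolene to a diene.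

Before any number, let us hear how a forecaster who saw only these structures argued. The forecaster reasoned that both carbon-sulfur bonds would go in one concerted event. It expected a single transition state and no diradical intermediate on the way. The forecaster argued that six electrons would move around a cycle, and that this would keep the path to one stage. The forecaster assumed that bond breaking and diene formation would advance hand in hand, so the transition state should sit midway between the two ends. The forecaster reasoned that the silyloxy group on C4 would stabilise C1 as its bond to sulfur loosened, so C1-S8 should change first; that premise is probably mistaken, since C4 would be the middle carbon of the developing allyl unit, where a donor gives little stabilisation. The methyl group on C9 was thought to be a weaker donor, so on the same premise C5-S8 should trail. The forecaster argued that the barrier would be a matter of two carbon-sulfur bonds stretching before much diene conjugation came in. It expected the silyloxy donor to take something off that barrier. It guessed a figure for the barrier on those grounds.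

Now we walk the path from the reactant end toward the product end, and we need a common footing for the numbers. Unless something else is named, an energy here is an electronic energy at B3LYP-D3(BJ)/def2-SVP in the gas phase, and a barrier is counted from the minimum at the reactant end of the path. The bond orders are of Wiberg's kind, in the IAO basis. The stretch that interests us is the one in which the bonds change, and we mark places on it by percentage. On the climb we keep our eyes on S8 and the two carbon atoms bonded to it, and we read a length and a bond order for each bond. 24% into the stretch of the path in which the bonds change, the electronic energy at B3LYP-D3(BJ)/def2-SVP in the gas phase stands at 14.2 kcal/mol above the minimum at the reactant end of the path; C1-S8 is 1.92 Å long (bond order 0.67), C5-S8 is 2.08 Å long (0.57).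

Where on this stretch does the transition state stand? The transition state comes at 48% of the stretch of the path in which the bonds change. And how high is it? Its height comes out as a barrier of 19.0 kcal/mol in electronic energy above the minimum at the reactant end of the path at B3LYP-D3(BJ)/def2-SVP in the gas phase. Right beside it we write a barrier of 33.0 kcal/mol in electronic energy above the minimum at the reactant end of the path at ωB97M-V/def2-TZVP//B3LYP-D3(BJ)/def2-SVP in the gas phase. The blind forecast of 31.0 kcal/mol for the barrier in electronic energy above the minimum at the reactant end of the path at B3LYP-D3(BJ)/def2-SVP in the gas phase was 12.0 kcal/mol too high. Turning to the place of the saddle point on the path, the blind forecast that the transition state would be central holds: judged by how far the bond changes have come, the transition state is central.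

Let us set the two carbon-sulfur bonds against each other at the saddle point. At the transition state, C5-S8 is further along than C1-S8. Each bond also has its own mark along the stretch: C5-S8 reaches half of its change at 43% of the stretch of the path in which the bonds change, and C1-S8 reaches half of its change at 59% of that stretch. Now the sequence. The blind forecast that C1-S8 would change before C5-S8 along the path has the numbers leaning against it: they put C5-S8 ahead, though not by enough on every measure for a firm call. And how many stages does the whole change take? The forecast that the path would run in one stage holds: along the path the bonds change in one stage.

We go over the saddle point and read the same two bonds on the far side. 73% into the stretch of the path in which the bonds change, the electronic energy at B3LYP-D3(BJ)/def2-SVP in the gas phase stands at 14.1 kcal/mol above the minimum at the reactant end of the path; C1-S8 is 2.30 Å long (bond order 0.29), C5-S8 is 2.66 Å long (0.11). The point at 73% of that stretch is not the path's end: its energy stands 16.4 kcal/mol above the minimum at the product end of the path. The calculation gives a -2.3 kcal/mol reaction energy in electronic energy between the minima at the two ends of the path at B3LYP-D3(BJ)/def2-SVP in the gas phase. For steps much like this one the more reliable ωB97M-V/def2-TZVP puts the reaction energy about 16 kcal/mol higher than B3LYP-D3(BJ)/def2-SVP does, which would make it about +14 kcal/mol for this step. In electronic energy the step is therefore uphill, not downhill.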